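Bonds to make and break in `F[C:9]1=[C:1](c2ccccc2)[C@@H:5]2CC[C@H:3]1[C:2]2=[O:7]>>[O+:7]#[C-:2].F[C:9]1=[CH:3]CC[CH:5]=[C:1]1c1ccccc1`: C3-C2 and C5-C2 break, and none forms. As drawn, from left to right, this step is a cheletropic loss of carbon monoxide from a cyclic ketone to a diene. The reactant `[O:7]=[C:2]1[C@H:5]2CC[C@@H:3]1[C:9](F)=[C:1]2c1ccccc1` is a bicyclic ketone. C3 and C5 are its bridgeheads, each carrying one hydrogen. Three bridges join them: C2 alone, the carbonyl carbon with O7 on it; the alkene pair C9 and C1; and a chain of two methylene groups. C9 bears fluorine and C1 bears a phenyl group, with no hydrogen on either. The two-carbon bridges with C3 and C5 make a six-membered ring, and C2 spans it from C3 to C5. Leaving as `[C-:2]#[O+:7]`, carbon monoxide, are C2 and O7, the C2-O7 link drawn double in the ketone and triple here. What stays is `F[C:9]1=[CH:3]CC[CH:5]=[C:1]1c1ccccc1`, a six-membered ring with two carbon-carbon double bonds. C3-C9 rises to a double bond. C1-C5 rises to a double bond. C9-C1 drops to a single bond. Read along the diene, C3 and C5 are its two ends, C9 and C1 its inner carbons, and the two methylene groups close the ring between the ends. Note that C3 and C5 are drawn as stereocentres in the ketone; the diene has none. Every structure stays as optimised in the gas phase; a solvent model changes the energy alone; as its zero a barrier has the reactant at its lowest located minimum; all barriers rest on electronic energies from B3LYP-D3(BJ)/def2-SVP. For this step the calculation gives a barrier of 35.6 kcal/mol in the gas phase and of 36.8 kcal/mol in a conductor-like polarizable continuum model of acetonitrile; the shift with the change of medium is +1.2 kcal/mol. Looking at all 453 counted steps of this class, a median shift of +1.9 kcal/mol is found, and a span of +1.0 kcal/mol to +2.4 kcal/mol for eight of ten; this step, itself counted, lies within that span. Where a further step of this class comes in, to get the barrier in the conductor-like model of acetonitrile, add 1.9 kcal/mol to the one in the gas phase, the margin being 0.9 kcal/mol, the farthest that the span runs from its median; what the margin covers is the shift's spread among the counted steps, not a model's error. For the step at hand, 35.6 kcal/mol plus 1.9 kcal/mol gives 37.5 kcal/mol; computed in the conductor-like model of acetonitrile, the barrier is 36.8 kcal/mol, so that 0.7 kcal/mol lies between the two, inside the margin; the barrier in the gas phase, left as it is, lies 1.2 kcal/mol from the value computed in the conductor-like model of acetonitrile.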